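`C[C@:5](c1ccco1)([CH2:9][CH:7]=[CH2:8])[CH:4]=[CH2:2]`

The bonds to be made and broken are, respectively, C8-C2 and C9-C5, in the reaction drawn as `C[C@:5](c1ccco1)([CH2:9][CH:7]=[CH2:8])[CH:4]=[CH2:2]>>C/[C:5](c1ccco1)=[CH:4]/[CH2:2][CH2:8][CH:7]=[CH2:9]`. As drawn, from left to right, this step is a Cope rearrangement. The reactant is one open-chain molecule built around the quaternary carbon C5, which carries four different groups: a methyl group, a furan ring attached through the ring carbon next to its oxygen, a vinyl group made up of C4 and C2, and an allyl group made up of C9, C7 and C8. C5 is drawn as a stereocentre. The two double bonds of the chain, one between C4 and C2 and one between C7 and C8, are linked through C5 and C9. C2 and C8 are unsubstituted methylene ends, and these two atoms become bonded: C8-C2 forms. On the opposite side of the chain, C9-C5 breaks, which cuts the allyl methylene C9 away from the quaternary carbon. Four further bonds take up the change. C4-C2 drops to a single bond, and so does C8-C7. C5-C4 rises to a double bond, and so does C7-C9. No atom enters or leaves, so the product is an isomer of the reactant, and it is again an open chain with two double bonds. In the product, C5 carries the methyl group, the furan ring and a double bond to C4, and it is no longer a stereocentre. The double bond is drawn with the methyl group and C2 on opposite sides. C4 bears one hydrogen, C2 and C8 are now neighbouring methylene groups, C7 bears one hydrogen, and C9 has become the methylene end of the chain. Among the reacting atoms, C5 alone bears groups other than hydrogen and the chain atoms themselves. The furan ring, a five-membered ring with one oxygen, carries no reacting atom, yet it stands directly on C5: on a saturated carbon in the reactant and on a carbon of the double bond in the product. At the saddle point the reacting atoms C2, C4, C5, C9, C7 and C8 form a ring of six atoms, in a chair. A bond's progress is the share made of its change in Wiberg bond order from end to end of the path; the energies, electronic, in the gas phase, at B3LYP-D3(BJ)/def2-SVP, count from the minimum at the reactant end of the path. This step's barrier is 26.8 kcal/mol and its reaction energy -8.7 kcal/mol. At the saddle point C8-C2 measures 2.23 Å (bond order 0.37) and C9-C5 measures 2.15 Å (bond order 0.42). At the saddle point the two forming and breaking bonds have come 47% of their way on the mean; its class, 509 steps computed alike, has a median of 49%, with eight of ten from 47% to 53%: this step lies at the lower edge of that span, within a point of its end. Up to a reaction energy of -2.0 kcal/mol, their median, these steps make up the half with the lower reaction energies, with saddle points at a median of 48%; the other half at 50%: in this class the bonds have come less far at the saddle points of the steps with the lower reaction energies; this step is of the half with the lower reaction energies. Three classes computed alike, in the order of their median reaction energies, each with that median and with the median of how far the bonds have come at its saddle points: a 1,3-dipolar cycloaddition of an azomethine imine to an alkene, 120 steps: -37.5 kcal/mol, 31%; a 1,3-dipolar cycloaddition of an azide to an alkene, 434 steps: -21.0 kcal/mol, 35%; this step's class, 509 steps: -2.0 kcal/mol, 49%. Eight of ten or more of the steps of this step's class keep within 4 points of its median; allow for as much on a next step of the class; less far the lower that next step's reaction energy. B3LYP-D3(BJ)/def2-SVP puts this step's barrier too low: on the same geometries ωB97M-V/def2-TZVP gives 35.5 kcal/mol.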